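The forecaster thought first of the lactone ring in `CC(=O)[C@:4]1(C(F)(F)F)[CH2:7][C:2](=O)[O:8]1>>CC(=O)[C:4](C(F)(F)F)=[CH2:7].O=[C:2]=[O:8]`. The step drawn here, read from left to right, is a loss of carbon dioxide from a beta-lactone ([2+2] cycloreversion to an alkene). The lactone ring has four members. C4 is bonded to O8 and to the methylene carbon C7, and it carries an acetyl group and a trifluoromethyl group. C2 is the carbonyl carbon that links C7 to O8. In the reaction as drawn, C7-C2 and C4-O8 break, while C7-C4 rises to a double bond and O8-C2 rises to a double bond. The organic product keeps both groups on C4, which is now doubly bonded to C7. C2 departs with O8 and its carbonyl oxygen as carbon dioxide.

The forecaster pictured both ring bonds stretching in a single event. It argued that the opening should pass through a twisted, asynchronous geometry. It reasoned that the carbon-oxygen bond should run ahead of the carbon-carbon bond because the departing oxygen would carry charge well. The forecaster expected partial positive character to appear on C4 as that carbon parted from its oxygen. The forecaster argued that the acetyl and trifluoromethyl groups would resist that buildup. The two bonds should then break more evenly, with C4-O8 still somewhat longer than C7-C2 and the gap between them narrow. The forecaster reasoned that the denied zwitterionic relief should push the barrier upward. The forecaster concluded that the opening of the ring and the stability of the escaping carbon dioxide should draw the saddle point toward the middle of the path. It expected a central transition state.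

Geometry comes before energy here. The ring's carbon-carbon bond is the natural place to begin. The optimised structures along the path have C7-C2 at 1.53 Å at the reactant end of the path and C7-C2 at 1.82 Å at the transition state. The forecast of 2.00 Å for C7-C2 is 0.18 Å longer than the calculated value. The ring's carbon-oxygen bond is the second distance to inspect. Here the calculation has C4-O8 at 1.46 Å at the reactant end of the path and C4-O8 at 2.09 Å at the transition state. The forecast of 2.10 Å for C4-O8 is 0.01 Å longer than the calculated value and counts as a hit.

Two energies describe the step: its overall balance and its climb. Unless something else is named, an energy here is an electronic energy with zero-point energy at B3LYP-D3(BJ)/def2-SVP in the gas phase, and a barrier is counted from the reactant at its lowest located minimum. For the balance between the two sides, the calculation arrives at a reaction energy in electronic energy with zero-point energy between the separate, relaxed molecules of the two sides at B3LYP-D3(BJ)/def2-SVP in the gas phase that comes to -15.0 kcal/mol. The climb has been evaluated in several ways. One evaluation yields a barrier of 39.6 kcal/mol in electronic energy with zero-point energy above the reactant at its lowest located minimum at B3LYP/6-31G(d)//B3LYP-D3(BJ)/def2-SVP in the gas phase. A second comes to a barrier of 38.8 kcal/mol in electronic energy with zero-point energy above the reactant at its lowest located minimum at B3LYP-D3(BJ)/6-31G(d)//B3LYP-D3(BJ)/def2-SVP in the gas phase. A third stands at a barrier of 46.0 kcal/mol in electronic energy with zero-point energy above the reactant at its lowest located minimum at ωB97M-V/def2-TZVP//B3LYP-D3(BJ)/def2-SVP in the gas phase. The value that serves for the comparison is a barrier of 39.5 kcal/mol in electronic energy with zero-point energy above the reactant at its lowest located minimum at B3LYP-D3(BJ)/def2-SVP in the gas phase. The blind forecast of 42.0 kcal/mol for the barrier in electronic energy with zero-point energy above the reactant at its lowest located minimum at B3LYP-D3(BJ)/def2-SVP in the gas phase lies 2.5 kcal/mol over the calculated value.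

The remaining question is how far each bond has travelled on the way over the saddle. By bond order is meant the Wiberg bond order in the IAO basis, by charge the IAO charge. The two ring bonds that break stand at a bond order of 0.51 for C7-C2 at the transition state and a bond order of 0.22 for C4-O8. In the other pair the values are a bond order of 1.30 for C7-C4 and a bond order of 1.45 for O8-C2. Along the path the bonds change in one stage. Expressed as progress, C7-C2 has made 46% of its change in bond order at the transition state. For the carbon-oxygen bond of the ring, C4-O8 has made 76% of its change in bond order. At the transition state, C4-O8 is further along than C7-C2. On average the two breaking bonds stand at 61% of their change in bond order at the transition state. The blind forecast that the transition state would be central does not hold: the saddle point is late.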